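The ring to look at first is the one in which the bonds change, and the reaction as drawn is where it has to be read: `C[C:5](=[CH2:1])[C:8](Cl)=[CH2:4].FC(F)[CH:2]=[O:3]>>C[C:5]1=[C:8](Cl)[CH2:4][O:3][C@@H:2](C(F)F)[CH2:1]1`.

The step drawn here, read from left to right, is a hetero-Diels-Alder reaction of a diene with a heterodienophile.

At the saddle point the reacting atoms form a ring of six atoms, C1, C5, C8, C4, O3 and C2, and the transition state is exo. What can the drawing tell before any energy is known? C1 and C4 are the two methylene ends of `[CH2:1]=[C:5](C)[C:8](=[CH2:4])Cl`; C5 carries the methyl group and C8 the chlorine. In `[O:3]=[CH:2]C(F)F`, C2 is the carbonyl carbon, bearing the difluoromethyl group and a hydrogen, and O3 is its oxygen. Two bonds form: C1-C2 closes between carbon and carbon, and C4-O3 closes between carbon and oxygen. C5-C8 rises to a double bond, C1-C5 drops to a single bond, C8-C4 drops to a single bond and C2-O3 drops to a single bond. In the product `C[C:5]1=[C:8](Cl)[CH2:4][O:3][C@@H:2](C(F)F)[CH2:1]1`, the methyl group and the chlorine stand on the two ends of C5-C8, and the difluoromethyl group stands on C2, next to O3.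

None of that says how high the saddle point lies, and a careful reader asks at which level any such number was obtained. The saddle point and the minima on both sides were optimised at B3LYP-D3(BJ)/def2-SVP; every other level used here is a single point on those geometries. Two questions stay open. How far does the barrier differ from level to level? And what does the reaction energy come to at each?

For what follows, here the level is B3LYP-D3(BJ)/def2-SVP in the gas phase, energies are told in electronic energy and a barrier is measured from the separated molecules, save where something else is named.

What does B3LYP/6-31G(d) do to the barrier? Set against B3LYP-D3(BJ)/def2-SVP, B3LYP/6-31G(d)//B3LYP-D3(BJ)/def2-SVP raises the barrier, counted from the separated molecules, by 6.0 kcal/mol; both barriers are in electronic energy in the gas phase. What part does the dispersion term play? At B3LYP-D3(BJ)/def2-SVP, in electronic energy, the D3(BJ) dispersion term lowers the barrier, counted from the separated molecules, by 6.9 kcal/mol. What does PBE0-D3(BJ)/def2-TZVP do? Set against B3LYP-D3(BJ)/def2-SVP, PBE0-D3(BJ)/def2-TZVP//B3LYP-D3(BJ)/def2-SVP raises the barrier, counted from the separated molecules, by 2.1 kcal/mol; both barriers are in electronic energy in the gas phase. And ωB97X-D/6-311+G(d,p)? Set against B3LYP-D3(BJ)/def2-SVP, ωB97X-D/6-311+G(d,p)//B3LYP-D3(BJ)/def2-SVP raises the barrier, counted from the separated molecules, by 6.5 kcal/mol; both barriers are in electronic energy in the gas phase.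

Differences alone leave the sceptic asking for the barriers themselves. What are they, level by level? The barrier in electronic energy above the separated molecules in the gas phase, always with the saddle point and the minima on both sides as optimised at B3LYP-D3(BJ)/def2-SVP, comes to 12.2 kcal/mol at B3LYP-D3(BJ)/def2-SVP, 18.2 kcal/mol at B3LYP/6-31G(d), 19.1 kcal/mol at B3LYP/def2-SVP, 14.3 kcal/mol at PBE0-D3(BJ)/def2-TZVP and 18.7 kcal/mol at ωB97X-D/6-311+G(d,p).

Now the reaction energies, taken in the same order. The calculation arrives at a -37.1 kcal/mol reaction energy at B3LYP-D3(BJ)/def2-SVP in the gas phase, in electronic energy, between the separate, relaxed molecules of the two sides. Next stands a -31.5 kcal/mol reaction energy at B3LYP/6-31G(d)//B3LYP-D3(BJ)/def2-SVP in the gas phase, in electronic energy, between the separate, relaxed molecules of the two sides, and beside it a -31.8 kcal/mol reaction energy at B3LYP/def2-SVP//B3LYP-D3(BJ)/def2-SVP in the gas phase, in electronic energy, between the separate, relaxed molecules of the two sides. The remaining two are a -39.6 kcal/mol reaction energy at PBE0-D3(BJ)/def2-TZVP//B3LYP-D3(BJ)/def2-SVP in the gas phase, in electronic energy, between the separate, relaxed molecules of the two sides and a -35.9 kcal/mol reaction energy at ωB97X-D/6-311+G(d,p)//B3LYP-D3(BJ)/def2-SVP in the gas phase, in electronic energy, between the separate, relaxed molecules of the two sides.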